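Question: for the exchange between `C=C=N` and `C=C(C)OC` that gives `C=C(N)OC` and `C=C=C`, what did a forecast from the structures alone say about the barrier, the two carbon-oxygen lengths and the position of the transition state, and what does the calculation say on each?

The forecaster could see the drawn structures, the list of bonds that change and the setting of the calculation. It could see no energy, no length and no bond order. The labelled reaction is `C=[C:8]=[NH:6].C=[C:2]([O:7]C)[CH3:3]>>C=[C:8]([NH2:6])[O:7]C.C=[C:2]=[CH2:3]`. Read off the drawing, H3-N6 forms and O7-C8 forms, while C3-H3 breaks and C2-O7 breaks. The methoxy oxygen O7 sits on C2 in the reactant and on C8 in the product. H3 sits on the methyl carbon C3 in the reactant and on N6 in the product. The reacting atoms H3, C3, C2, O7, C8 and N6 form a ring of six atoms at the transition state.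

On the barrier, the forecaster mistook the methyl hydrogen H3, which is in fact allylic, for one with no activating neighbour, and reasoned that it would be costly to remove. It reasoned also that the oxygen on C2 should be kept in place by donation of its lone pair into the adjacent double bond. With a carbon-hydrogen bond and a carbon-oxygen bond given up in a neutral ring of six atoms, the forecaster expected a high barrier. On the lengths, the forecaster expected both carbon-oxygen distances at the saddle point to be stretched and close to each other. It thought that the breaking one would be somewhat the longer of the two. The forecaster argued that the central carbon C8 should accept oxygen readily, while the departing bond was thought to keep part of its conjugative support. On the position, the forecaster weighed gains on the nitrogen-bearing partner against losses on the other partner and expected a central transition state.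

The energies are electronic energies at B3LYP-D3/TZVP in the gas phase, each side as the set optimised it, each molecule on its own: the energies and the saddle point come from the RGD1 data set, which assigned the saddle point to this reaction with a trained classifier and reports no path followed from it at a DFT level. Ours are the bond orders (Wiberg, IAO basis) and the IAO charges, at B3LYP-D3(BJ)/def2-SVP on the set's geometries.

The geometry of the ring comes before the energies. For the new carbon-oxygen bond, the optimised saddle point has O7-C8 measuring 1.53 Å at the transition state, and the forecast of 1.85 Å for O7-C8 was 0.32 Å too long. Its counterpart on the other side of the oxygen appears with C2-O7 measuring 1.54 Å; here the forecast of 1.95 Å for C2-O7 was 0.41 Å too long. The hydrogen between carbon and nitrogen is described by H3-N6 measuring 1.25 Å and C3-H3 measuring 1.48 Å.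

The bond orders tell what these distances amount to. Around O7, the analysis assigns a bond order of 0.75 for O7-C8 and a bond order of 0.74 for C2-O7. Around H3 it assigns a bond order of 0.50 for H3-N6 and a bond order of 0.38 for C3-H3.

Next, the energies. Between the two sides the calculation finds a reaction energy that comes to 5.4 kcal/mol. The back reaction meets a reverse barrier above the separate products that comes to 57.5 kcal/mol. In the forward direction the saddle point stands as a 62.9 kcal/mol barrier above the separate reactants, and the blind forecast of 45.0 kcal/mol for the barrier was 17.9 kcal/mol too low.

What remains is how far each bond has come in the one picture at the saddle point. For the two bonds to oxygen: O7-C8 has made 72% of its change in bond order at the transition state, and C2-O7 has made 30% of its change in bond order. For the two bonds to hydrogen: H3-N6 has made 55% of its change in bond order, and C3-H3 has made 60% of its change in bond order. The four forming and breaking bonds have made 54% of their change in bond order on average. As for the position, the blind forecast that the transition state would be central holds: this is a central transition state.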